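Let us start with what sits on the reacting atoms in the step as drawn, `COC(=O)[N:6]=[N+:4]=[N-:1].COC(=O)C[C:2]#[C:8]C>>COC(=O)C[c:2]1[n:6](C(=O)OC)[n:4][n:1][c:8]1C`. Partner A is `COC(=O)[N:6]=[N+:4]=[N-:1]`, which bears N1, N4 and N6, and partner B is `C[C:8]#[C:2]CC(=O)OC`, which bears C2 and C8. In partner A, N6 carries an ester group through its carbonyl carbon, N4 sits in the middle of the nitrogen chain, and N1 stands bare at the end. In partner B, C2 bears a methylene end that leads on to a second ester group, and C8 bears a methyl group. As drawn, from left to right, this step is a 1,3-dipolar cycloaddition of an azide to an alkyne. Two bonds form, N6-C2 and N1-C8. The product as drawn holds a five-membered ring with three nitrogens in it. The ester group stays on N6, and next to it the ring carbon C2 keeps its methylene end. C8 keeps its methyl group, next to N1.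

What should we look for, going by the structures alone? The forecaster reasoned that the ester group on N6 would pull electron density out of the azide and lower its empty frontier orbital. It reasoned that the azide would then be the electrophilic partner and that the alkyne would be the nucleophilic one. The forecaster mistook N6 for the electrophilic site, which in an azide is the terminal nitrogen, N1. It argued that the methyl group on C8 would hold developing positive character better than the methylene end on C2. On that reasoning, N6-C2 should be the shorter and further developed bond at the transition state, and N1-C8 should trail it as the longer one. For the height of the climb, the forecaster reasoned that the alkyne would have to bend and that the azide would have to give up its linear delocalization. It expected the ester group on the azide to narrow the frontier gap.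

Now we go to the saddle point and ask how long the two forming bonds are. The optimised structure has lengths of 2.25 Å for N6-C2 and 2.12 Å for N1-C8 at the transition state. The forecast of 2.15 Å for N6-C2 turned out 0.10 Å too short, which counts as a hit. As for the bond to the terminal nitrogen, the forecast of 2.30 Å for N1-C8 turned out 0.18 Å too long. The finished ring has N6-C2 measuring 1.38 Å at the product end of the path and N1-C8 measuring 1.38 Å.

How far have the bonds come, and where between reactant and product does this point lie? Bond orders are Wiberg bond orders in the IAO basis and charges are IAO charges, at B3LYP-D3(BJ)/def2-SVP. The saddle point carries a bond order of 0.24 for N6-C2 at the transition state and a bond order of 0.32 for N1-C8. On average the two forming bonds stand at 23% of their change in bond order, and this is an early transition state. The blind forecast that N6-C2 would be further along than N1-C8 at the transition state has the numbers leaning against it: they put N1-C8 ahead, as the shorter bond with the higher bond order, though not by enough on every measure for a firm call. The path runs in one stage.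

Which partner gives up charge on the way to the saddle point? Partner B has given up 0.11 e of charge at the transition state. Among the frontier orbitals, the gap from the HOMO of partner B to the LUMO of partner A at B3LYP-D3(BJ)/def2-SVP, 5.4 eV, is smaller than the gap from the HOMO of partner A to the LUMO of partner B at B3LYP-D3(BJ)/def2-SVP, 8.4 eV.

We can now ask how high the climb is. Energies are given in electronic energy at ωB97M-V/def2-TZVP//B3LYP-D3(BJ)/def2-SVP in the gas phase and a barrier is counted from the separated molecules, unless something else is named. For this step we arrive at an 18.8 kcal/mol barrier at ωB97M-V/def2-TZVP//B3LYP-D3(BJ)/def2-SVP in the gas phase, in electronic energy, above the separated molecules. The blind forecast of 24.0 kcal/mol for the barrier in electronic energy above the separated molecules at ωB97M-V/def2-TZVP//B3LYP-D3(BJ)/def2-SVP in the gas phase turned out 5.2 kcal/mol too high. Where does the step end? On the product side we reach a -68.5 kcal/mol reaction energy at ωB97M-V/def2-TZVP//B3LYP-D3(BJ)/def2-SVP in the gas phase, in electronic energy, between the separate, relaxed molecules of the two sides.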